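Take `C=CC[N+:1](=[CH2:2])[O-:9].C[C:4]#[C:8]C(F)(F)F>>C=CC[N:1]1[CH2:2][C:8](C(F)(F)F)=[C:4](C)[O:9]1`: which bonds have to be made and broken among N1, C2, C4, C8 and O9? The step drawn here, read from left to right, is a 1,3-dipolar cycloaddition of a nitrone to an alkyne. Start with the nitrone `C=CC[N+:1](=[CH2:2])[O-:9]`. N1 carries the formal positive charge, an allyl group and a double bond to the methylene carbon C2, and O9, bonded to N1, carries the formal negative charge. What about the partner? The alkyne `C[C:4]#[C:8]C(F)(F)F` has C4 and C8 joined by a triple bond, with a methyl group on C4 and a trifluoromethyl group on C8. Two bonds form: C2-C8 joins the methylene end of the nitrone to the carbon bearing the trifluoromethyl group, and O9-C4 joins the oxygen to the carbon bearing the methyl group. Does anything break outright? No: C2-N1 drops to a single bond, and C8-C4 drops from a triple to a double bond. What is new in the product `C=CC[N:1]1[CH2:2][C:8](C(F)(F)F)=[C:4](C)[O:9]1`? You get a five-membered ring with no formal charges, in which O9 is bonded to both N1 and C4 and C2 has become a ring methylene. The geometries come from B3LYP-D3(BJ)/def2-SVP; the barriers, electronic energies in the gas phase, count from the complex of the two partners. +1.3 kcal/mol: by so much this step's barrier moves from B3LYP-D3(BJ)/def2-SVP, 12.4 kcal/mol, to B3LYP-D3(BJ)/def2-TZVP, 13.7 kcal/mol. The moves of 55 steps computed alike in its class have the median +1.9 kcal/mol; eight of ten are found in the span from +1.3 kcal/mol to +2.7 kcal/mol: this step lies at the lower edge of that span. What carries over to a next step computed alike is the barrier at B3LYP-D3(BJ)/def2-SVP plus the class's median, with an allowance of 0.8 kcal/mol, as an estimate of the barrier at B3LYP-D3(BJ)/def2-TZVP: in the class itself that held for eight of ten or more of the steps. This step's own barriers, 12.4 kcal/mol at B3LYP-D3(BJ)/def2-SVP and 13.7 kcal/mol at B3LYP-D3(BJ)/def2-TZVP, differ by 1.3 kcal/mol; after the median is added the sum, 14.3 kcal/mol, stands 0.6 kcal/mol away, within the allowance. The 55 steps counted include this step.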